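The groups on the reacting atoms can be read straight off the drawing: `C[C:1]#[N+:5][S-:3].C[C:2](c1cccnc1)=[CH2:4]>>C[C:1]1=[N:5][S:3][CH2:4][C@@:2]1(C)c1cccnc1`. The step drawn here, read from left to right, is a 1,3-dipolar cycloaddition of a nitrile sulfide to an alkene. On the left, the nitrile sulfide `C[C:1]#[N+:5][S-:3]` is a chain of C1, N5 and S3, with a methyl group on C1, a formal plus charge on N5 and a formal minus charge on S3. Its partner `[CH2:4]=[C:2](C)c1cccnc1` is an alkene with two different ends: C2 bears a methyl group and a pyridine ring, joined through a ring carbon with one carbon between it and the ring nitrogen, while C4 is a plain methylene end. On the right stands one molecule, `C[C:1]1=[N:5][S:3][CH2:4][C@@:2]1(C)c1cccnc1`, with a five-membered ring of one sulfur, one nitrogen and three carbons. Two bonds form: C1-C2 joins the nitrile carbon to the substituted alkene carbon, and S3-C4 joins the sulfur to the methylene end. C2-C4 drops to a single bond. C1-N5, drawn triple on the left, is drawn double in the ring, and N5 and S3 carry no formal charge there. C2 has four carbon neighbours on the product side and is drawn as a stereocentre of one handedness. Each reaction energy is taken between the separate, relaxed molecules of the two sides; only the level of the energy changes: the geometries are those of B3LYP-D3(BJ)/def2-SVP; the energies are electronic, in the gas phase. The reaction energy of this step is -41.4 kcal/mol at M06-2X/def2-TZVP, -47.7 kcal/mol at ωB97M-V/def2-TZVP; the shift is -6.3 kcal/mol. Among the 792 steps counted for this class, the shift has a median of -6.0 kcal/mol, eight of ten from -6.6 kcal/mol to -5.3 kcal/mol; this step is among those counted and lies inside that span. On a further step of the class, the class's rule gives its reaction energy at ωB97M-V/def2-TZVP as the one at M06-2X/def2-TZVP less 6.0 kcal/mol, usually to within 0.7 kcal/mol, as far as that span reaches from the median; the margin tells how well the one level can stand in for the other in this class, not how accurate either is. On this step: -41.4 kcal/mol less 6.0 kcal/mol gives -47.4 kcal/mol; the calculation at ωB97M-V/def2-TZVP has -47.7 kcal/mol; 0.3 kcal/mol apart, inside the margin.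

How often such an estimate holds was counted on some computed cases of the class; for further cases it may hold less often.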